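Let us start with what the forecaster can see and what it cannot. It has the structures, the two bonds marked to break, the level and the medium, and no number from the calculation reaches it. We put the same drawing on the board: `C[C@:7]12C[C@@H](C=O)[C@H:9]([CH:6]=[N:8]1)[N:3]=[N:4]2>>C[C:7]1=[N:8][CH:6]=[CH:9][C@H](C=O)C1.[N:3]#[N:4]`. As drawn, from left to right, this step is a retro-Diels-Alder loss of dinitrogen from the bicyclic adduct of an azine and an alkene.

On the board, C7 carries the methyl group and is bonded to N4 and N8, while C9 is bonded to N3 and C6. Three two-atom bridges link these two carbons: N4 with N3, N8 with C6, and a methylene with the carbon that bears the aldehyde group. The first two of these bridges each hold a double bond. C7-N4 and N3-C9 break. C7-N8 rises to a double bond, C9-C6 rises to a double bond, and C6-N8 drops to a single bond. N3 and N4 leave as `N#N`. The six-membered ring of `CC1=NC=C[C@H](C=O)C1` stays.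

The forecaster reasoned that the imine bridge would let the electrons reorganize in one pericyclic motion. It reasoned that the release of dinitrogen and the gain of conjugation would make the step strongly exothermic. The forecaster inferred a barrier from this one-motion loss of a small stable molecule and wrote down a figure. The forecaster argued that the two breaking bonds would differ. The methyl group on C7 should favour the partial double bond at that carbon, so C7-N4 should stretch further. The nearby aldehyde group should slow the growth of the C9-C6 double bond, so N3-C9 should stay shorter. The forecaster judged the transition state central since both bonds should stretch clearly yet stop short of full cleavage.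

Now we go to the optimised structures and take the two bonds in turn. At the bridge end on C7, the structures open with a C7-N4 distance of 1.52 Å at the reactant end of the path and go on to a C7-N4 distance of 1.79 Å at the transition state. The forecast of 2.25 Å for C7-N4 is 0.46 Å longer than the calculated value.

Then we look at the bridge end on C9, where the structures open with an N3-C9 distance of 1.51 Å at the reactant end of the path and go on to an N3-C9 distance of 1.84 Å at the transition state. The forecast of 2.05 Å for N3-C9 is 0.21 Å longer than the calculated value.

Next we want the electronic side of the same geometry. Bond orders are Wiberg bond orders in the IAO basis and charges are IAO charges, at B3LYP-D3(BJ)/def2-SVP. The saddle point carries a bond order of 0.59 for C7-N4 at the transition state and a bond order of 0.58 for N3-C9. The departing nitrogens show a bond order of 2.32 for N4-N3. Among the ring atoms we find a bond order of 1.23 for C7-N8, a bond order of 1.24 for C9-C6 and a bond order of 1.60 for C6-N8.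

How far have the breaking bonds come? C7-N4 stands at 36% of its change in bond order, and N3-C9 stands at 38% of its change in bond order. The blind forecast that the transition state would be central does not hold: this is an early transition state. At the transition state, N3-C9 and C7-N4 are about equally far along, with a synchronicity of 0.97 at the transition state. The path has a single stage.

Let us now put energies on the board. Energies are given in electronic energy with zero-point energy at B3LYP-D3(BJ)/def2-TZVP//B3LYP-D3(BJ)/def2-SVP in the gas phase, unless something else is named, and a barrier is counted from the reactant at its lowest located minimum. For the step as a whole, the calculation has a reaction energy in electronic energy with zero-point energy between the separate, relaxed molecules of the two sides at B3LYP-D3(BJ)/def2-TZVP//B3LYP-D3(BJ)/def2-SVP in the gas phase that comes to -43.6 kcal/mol.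

We ask what a surrounding medium does to the climb. Going from the gas phase to the SMD (solvation model based on density) continuum model of acetonitrile at B3LYP-D3(BJ)/def2-SVP, in electronic energy, raises the barrier, counted from the reactant at its lowest located minimum, by 2.2 kcal/mol. Going from the gas phase to the SMD (solvation model based on density) continuum model of toluene at B3LYP-D3(BJ)/def2-SVP, in electronic energy, moves the barrier, counted from the reactant at its lowest located minimum, by 0.9 kcal/mol, which counts as about the same.

Now the height of the climb itself, method by method. On the geometries optimised at B3LYP-D3(BJ)/def2-SVP, the saddle point's and those of the minima on both sides, the barrier in electronic energy with zero-point energy above the reactant at its lowest located minimum in the gas phase comes to 4.9 kcal/mol at B3LYP-D3(BJ)/def2-SVP, 4.7 kcal/mol at B3LYP/6-31G(d), 7.8 kcal/mol at M06-2X/6-31G(d), 8.5 kcal/mol at ωB97X-D/def2-TZVP and 3.7 kcal/mol at B3LYP-D3(BJ)/def2-TZVP. The blind forecast of 28.0 kcal/mol for the barrier in electronic energy with zero-point energy above the reactant at its lowest located minimum at B3LYP-D3(BJ)/def2-TZVP//B3LYP-D3(BJ)/def2-SVP in the gas phase lies 24.3 kcal/mol over the calculated value.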